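`C[C:5](C#N)=[N+:9]=[N-:8].CC(C)N(C)[C:7]#[N:4]`

Five atoms make up the ring in which the bonds change: C5, N9 and N8 of one molecule, N4 and C7 of the other. The step as drawn runs `C[C:5](C#N)=[N+:9]=[N-:8].CC(C)N(C)[C:7]#[N:4]>>CC(C)N(C)[C:7]1=[N:4][N:8]=[N:9][C@@:5]1(C)C#N`.

As drawn, from left to right, this step is a 1,3-dipolar cycloaddition of a diazo compound to a cyano group.

Partner A is `C[C:5](C#N)=[N+:9]=[N-:8]`, which bears C5, N8 and N9, and partner B is `CC(C)N(C)[C:7]#[N:4]`, which bears N4 and C7. Which groups sit on the reacting atoms? C5 carries a methyl group and a cyano group, and a double bond joins it to N9. C7 carries a nitrogen that holds a methyl group and an isopropyl group, and a triple bond joins it to N4.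

Which bonds have to change? C5-C7 and N8-N4 are the new bonds, and they close the ring. C5-N9 drops to a single bond. C7-N4 is a triple bond in partner B and a double bond in the product. N9-N8 is drawn double on both sides.

How close have the ends of the new bonds come at the saddle point? The optimised structure has C5-C7 at 2.12 Å and N8-N4 at 2.11 Å at the transition state. The path then ends with C5-C7 at 1.53 Å at the product end of the path and N8-N4 at 1.39 Å.

Distances alone leave open how much bonding exists there. The bond orders are of Wiberg's kind, in the IAO basis and the charges are IAO charges, at B3LYP-D3(BJ)/def2-SVP. How do the two new bonds compare at the saddle point? The bond order of C5-C7 at the transition state, 0.37, and that of N8-N4, 0.34, are about the same. How far has each come from its start? C5-C7 stands at 39% of its change in bond order at the transition state, and N8-N4 stands at 30% of its change in bond order. The calculation assigns a synchronicity of 0.86 at the transition state.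

What has happened to the bonds already present? The saddle point holds C5-N9 with a bond order of 1.10 at the transition state, C7-N4 with a bond order of 2.31 and N9-N8 with a bond order of 2.35.

Where between the two ends does this structure lie, and how many stages does the path have? The saddle point is early, and the path has a single stage.

Which partner gives electrons as the ring forms? In the calculation, partner A has given up 0.09 e of charge at the transition state, and partner B has taken up 0.09 e of charge at the transition state. What do the frontier orbitals of the separate partners look like? The gap from the HOMO of partner B to the LUMO of partner A at B3LYP-D3(BJ)/def2-SVP, 4.2 eV, is smaller than the gap from the HOMO of partner A to the LUMO of partner B at B3LYP-D3(BJ)/def2-SVP, 7.6 eV.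

Now the energy. What follows is free energy (harmonic, 1 M) at ωB97M-V/def2-TZVP on geometries from B3LYP-D3(BJ)/def2-SVP in the gas phase, with each barrier counted from the complex of the two partners, wherever nothing else is named. How high is the climb to the saddle point? The calculation gives a barrier of 35.6 kcal/mol at ωB97M-V/def2-TZVP//B3LYP-D3(BJ)/def2-SVP in the gas phase, in free energy (harmonic, 1 M), above the complex of the two partners.

What does it cost to bend each partner into shape? The electronic distortion energy of partner B at B3LYP-D3(BJ)/def2-SVP in the gas phase, 15.5 kcal/mol, is smaller than that of partner A, 24.8 kcal/mol. How does that cost meet the attraction between the partners? The 24.8 kcal/mol of electronic energy to distort partner A, the 15.5 kcal/mol of electronic energy to distort partner B and the electronic interaction energy of -19.7 kcal/mol between them add up to the barrier of 20.6 kcal/mol in electronic energy above the separated molecules at B3LYP-D3(BJ)/def2-SVP in the gas phase.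

Where does the step end? The computed path closes with a -3.8 kcal/mol reaction energy at ωB97M-V/def2-TZVP//B3LYP-D3(BJ)/def2-SVP in the gas phase, in free energy (harmonic, 1 M), between the minima at the two ends of the path.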